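In `C[NH:5][NH:9][CH2:2][C:4](C)(C)C>>C/[N:5]=[NH+:9]\[CH2-:2].C[CH:4](C)C`, which bonds are made and broken, and how high is the barrier of this step? In this step a carbon-hydrogen bond forms, a carbon-carbon bond breaks, a hydrogen-nitrogen bond breaks and a nitrogen-nitrogen single bond becomes a double bond; the steps of its class, steps that start from one molecule, taken from a public data set and computed anew, all share this pattern of bonds between the same elements. Of a structure only the changing bonds, and which of them have an atom in common, decide on membership; 10 non-hydrogen atoms is the largest member's size. Here are the bonds, one by one: C4-H5 has to be made, while C4-C2 and N5-H5 have to be broken. The reactant, `C[NH:5][NH:9][CH2:2][C:4](C)(C)C`, is a hydrazine, with two neighbouring nitrogen atoms that each bear one hydrogen. N5 carries a methyl group and H5. N9 carries its own hydrogen and the methylene carbon C2. C2 is bonded to C4, a quaternary carbon with three methyl groups. One molecule enters the step and two leave it. At the saddle point the reacting atoms C4, C2, N9, N5 and H5 form a ring of five atoms. One product, `C[CH:4](C)C`, is isobutane, in which C4 bears the former H5 beside its three methyl groups. In the other product, `[CH2-:2]/[NH+:9]=[N:5]\C`, N9-N5 rises to a double bond. There N5 bears the methyl group alone, N9 bears a hydrogen and a formal positive charge, and C2 is a methylene end with a formal negative charge. Barriers from the minimum at the reactant end of the path, in electronic energy, in the gas phase, on geometries optimised at B3LYP-D3(BJ)/def2-SVP. This step's barrier reads 81.8 kcal/mol at M06-2X/def2-TZVP and 82.4 kcal/mol at ωB97M-V/def2-TZVP, a move by +0.6 kcal/mol. Among the 57 steps of its class computed alike the median move is 0.0 kcal/mol; between -0.5 kcal/mol and +0.4 kcal/mol lie eight of ten: this step lies over the upper end of that span. A small median move, 0.0 kcal/mol: the allowance is what to mind; for a next step of this class computed alike, add the class's median to its barrier at M06-2X/def2-TZVP and allow 0.5 kcal/mol either way for the barrier at ωB97M-V/def2-TZVP: it held in eight of ten or more of these steps. This step's own barriers, 81.8 kcal/mol at M06-2X/def2-TZVP and 82.4 kcal/mol at ωB97M-V/def2-TZVP, differ by 0.6 kcal/mol; once the median is added the distance is 0.6 kcal/mol (the sum: 81.8 kcal/mol): outside the allowance. The 57 steps counted include this step.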